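`CC(C)(C)[C:2]1=[C:4](c2ccncc2)[C:5](=[O:9])[C:6](=[O:3])[O:1]1>>CC(C)(C)[C:2]([C:4](c1ccncc1)=[C:5]=[O:9])=[O:1].[C-:6]#[O+:3]`

`CC(C)(C)[C:2]1=[C:4](c2ccco2)[C:5](=[O:9])[C:6](=[O:3])[O:1]1>>CC(C)(C)[C:2]([C:4](c1ccco1)=[C:5]=[O:9])=[O:1].[C-:6]#[O+:3]`

The pair shown is made of two reactions of a single class: each time, from left to right as drawn, a loss of carbon monoxide from a furan-2,3-dione to an alpha-oxoketene.

The single change between the two structures is the group on C4: the 4-pyridyl member carries a 4-pyridyl group there, the 2-furyl member a 2-furyl group. The pyridine ring has six atoms and is bound through the carbon opposite its nitrogen; the furan ring has five atoms and is bound through the carbon next to its oxygen. The left-hand side of each reaction is one molecule with a five-membered ring of one oxygen and four carbons. That ring runs O1, C2, C4, C5, C6 and back to O1, with a double bond between C2 and C4; C2 bears a tert-butyl group, and C5 and C6 carry the carbonyl oxygens O9 and O3. The right-hand side is two molecules: carbon monoxide, built from C6 and O3, with a negative formal charge on C6 and a positive one on O3, and an open chain in which C2 is a ketone carbon bearing O1, while C4, C5 and O9 form the ketene unit. O1-C6 and C6-C5 are gone, and the ring with them. O1-C2 rises to a double bond, C6-O3 to a triple bond and C5-C4 to a double bond, while C4-C2 drops to a single bond. On both sides the group stands on C4, an atom whose bonds to C2 and C5 change, and next to C5, one end of the broken C6-C5 bond.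

Neither the level nor the medium changes: each number is a reaction energy at B3LYP-D3(BJ)/def2-SVP in the gas phase; right-hand side less left-hand side, taken between the separate, relaxed molecules of the two sides: that is either member's reaction energy; the same structures, optimised at B3LYP-D3(BJ)/def2-SVP, are used for both kinds of energy, and the harmonic frequencies come from that level; lower means further towards the negative; at 1.0 kcal/mol or less apart, two reaction energies are too close to call; each free energy is that of ideal gases at 1 atm and 298.15 K; where one molecule becomes two, vibration is traded for the free motion of a further molecule, and the entropy so gained puts the reaction energy in free energy below the electronic one.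

The 4-pyridyl member has a reaction energy of 22.0 kcal/mol in electronic energy, the 2-furyl member one of 24.6 kcal/mol, so that the 4-pyridyl member lies 2.6 kcal/mol lower.

In free energy, 7.0 kcal/mol is computed as the reaction energy of the 4-pyridyl member, 8.7 kcal/mol as that of the 2-furyl member; the two differ by 1.7 kcal/mol, with the 4-pyridyl member the lower.

On paper, the 2-furyl member's reaction forwards and the 4-pyridyl member's backwards add up to an exchange, whose energy is the 2-furyl member's reaction energy less the 4-pyridyl member's.

As the kind of energy changes, the 4-pyridyl member's reaction energy shifts by -15.0 kcal/mol, the 2-furyl member's by -15.9 kcal/mol; that takes the difference from +2.6 kcal/mol to +1.7 kcal/mol: a change of 0.9 kcal/mol.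

Within the class (387 counted pairs from 281 reactions), a pair's difference changes by a median of 0.3 kcal/mol, against 15.7 kcal/mol for a reaction energy alone, both as sizes; in eight pairs out of ten the change is 0.6 kcal/mol or less; 227 pairs can be ranked in electronic energy, and in free energy the ranking is unchanged in 219, reversed in none and lost, as too close, in 8; this pair is one of the pairs counted for the class.

For one more pair from the class, take the difference in free energy to be its value in electronic energy: within 0.6 kcal/mol of that value eight times out of ten; the ranking is kept in 219 of 227 ranked pairs; a difference changes by 0.3 kcal/mol in the median, a reaction energy on its own shifts by 15.7 kcal/mol: at least twice as much; the accuracy of the harmonic treatment is not what these counts test.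

This pair: a change of 0.9 kcal/mol in the difference, outside the 0.6 kcal/mol that covers eight pairs in ten; and the 4-pyridyl member keeps the lower reaction energy from electronic energy to free energy.

How often such an estimate holds was counted on some computed cases of the class; for further cases it may hold less often.

B3LYP-D3(BJ)/def2-SVP puts the electronic reaction energies too high: on the same geometries ωB97M-V/def2-TZVP gives +16.0 kcal/mol for the 4-pyridyl member and +16.0 kcal/mol for the 2-furyl member. By those values the two reaction energies are too close to rank. In free energy, by the same corrections as above, they become +1.0 kcal/mol for the 4-pyridyl member and +0.1 kcal/mol for the 2-furyl member, so there the two reaction energies are too close to rank.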